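In `COC(=O)[N-:6]/[N+:9](C)=[N:2]/C.c1cc([C:8]#[CH:7])co1>>COC(=O)[N:6]1[N:9](C)[N:2](C)[C:8](c2ccoc2)=[CH:7]1` the bonds to make are N2-C8 and N6-C7, each a new link between the two molecules, while N2-N9 drops to a single bond and C8-C7 goes from a triple bond to a double bond. The first molecule is an open chain of three nitrogens, N6, N9 and N2, and it is drawn with separated charges: N6 carries the negative charge and N9 the positive one, and N9 is joined by a double bond to N2. A methoxycarbonyl group sits on N6. N9 carries a methyl group and N2 carries another. The second molecule is a terminal alkyne on a furan ring. C7 is the end carbon and bears a hydrogen; C8 is the inner alkyne carbon and is bonded to a carbon of the furan ring, one that has no bond to the ring oxygen. The product is a neutral molecule with one new ring of five atoms, three nitrogens in a row and two carbons. The charges of the open chain are gone, and each of the three nitrogens now has three single bonds.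

46 reactions that we have computed ourselves make up a card (the numbers of one class's reactions, counted together) of this reaction's class: each is, as drawn, a 1,3-dipolar cycloaddition of an azimine to an alkyne; they all pair an azimine that bears methyl groups on its middle nitrogen and one end nitrogen and a group on the other, with a terminal alkyne; the card takes, of each reaction, the path that bonds the substituted carbon of the alkyne to the methyl-bearing end nitrogen of the dipole; they have 15 to 19 non-hydrogen atoms in all. A barrier counts from the separated molecules; all energies are electronic, at ωB97M-V/def2-TZVP//B3LYP-D3(BJ)/def2-SVP in the gas phase. With 13.3 kcal/mol as their median, eight of ten of the card's barriers fall between 10.8 kcal/mol and 17.9 kcal/mol. The card checks itself: one member is left out and estimated by the median of the rest, and so each in turn; the mean miss is 2.4 kcal/mol, and for 48% of the members the estimate comes within two kcal/mol. The card's estimate for this reaction, made without it, comes to 13.3 kcal/mol. Computed, this reaction's barrier comes to 11.5 kcal/mol. Of the card's barriers eight in ten fill a range, and this one lies inside it. The estimate is 1.8 kcal/mol too high; this miss is smaller than the card's mean error, 2.4 kcal/mol. At the saddle point, for N2-C8 eight of ten of the card's reactions have 2.08 Å to 2.27 Å, the card estimates 2.13 Å, and the calculation gives 2.27 Å; for N6-C7 eight of ten of the card's reactions have 2.05 Å to 2.25 Å, the card estimates 2.16 Å, and the calculation gives 2.07 Å. The estimate has the two forming bonds equally long to within 0.03 Å; in the calculation N2-C8 is the longer.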